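`C[Si](C)(C)C/[C:7](=[C:5](\C)[CH3:1])[CH:8]=[O:9]`

Start with what sits on the carbons that matter. C7 carries a trimethylsilylmethyl group and the aldehyde carbon C8, which holds O9. C5 carries two methyl groups, and one of them is C1, with H1 among its hydrogens. The silicon stands outside the bonds that change. The step as drawn is `C[Si](C)(C)C/[C:7](=[C:5](\C)[CH3:1])[CH:8]=[O:9]>>C[Si](C)(C)C/[C:7]([C:5](C)=[CH2:1])=[CH:8]/[OH:9]`. As drawn, from left to right, this step is a [1,5] sigmatropic shift of hydrogen from a methyl group, cis to the carbonyl group, to the oxygen of an enone or enal, giving a dienol.

Reading across the arrow, the H1-O9 bond forms and the H1-C1 bond breaks. C1-C5 rises to a double bond and C5-C7 drops to a single bond. C7-C8 rises to a double bond and C8-O9 drops to a single bond.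

From the structures one would expect H1 to pass around a cyclic array of C1, C5, C7, C8 and O9. The forecaster reasoned that the breaking and the forming bond were coupled through the same delocalised array, so it expected them to change together. A path with a single stage and one transition state should follow from that. The forecaster argued that a strong carbonyl bond would be traded for a weaker carbon-carbon double bond plus a hydroxyl, and that the product should lie above the reactant. It concluded that the transition state would come late. The forecaster reasoned that a carbon-hydrogen bond at a saturated carbon would have to be stretched a long way, and that the barrier would also include the uphill reaction energy.

Now the path. Here the level is B3LYP-D3(BJ)/def2-SVP in the gas phase, energies are told in electronic energy and a barrier is measured from the minimum at the reactant end of the path, save where something else is named. Bond orders are Wiberg bond orders in the IAO basis.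

How does the path run? The blind forecast that the path would run in one stage holds: the path has a single stage.

Where does the transition state lie? The transition state is reached at 44% of the stretch of the path in which the bonds change. The blind forecast that the transition state would be late does not hold: early or late is judged here by the bond orders: on average the two forming and breaking bonds have come 53% of their way at the transition state (early under 40%, late over 60%), which makes it central; the place on the way, in per cent of the stretch, is a second measure.

How far has each bond to H1 got there? At the transition state, H1-C1 and H1-O9 are about equally far along. The sequence of the two bonds: the blind forecast that the two bonds would change together along the path is left without a verdict here.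

How high is the climb? The calculation gives a 30.2 kcal/mol barrier in electronic energy above the minimum at the reactant end of the path at ωB97M-V/def2-TZVP//B3LYP-D3(BJ)/def2-SVP in the gas phase. The path's own energies give a 27.6 kcal/mol barrier in electronic energy above the minimum at the reactant end of the path at B3LYP-D3(BJ)/def2-SVP in the gas phase. The blind forecast of 35.0 kcal/mol for the barrier in electronic energy above the minimum at the reactant end of the path at B3LYP-D3(BJ)/def2-SVP in the gas phase proved 7.4 kcal/mol too high.

Look at H1 next, sitting between C1 and O9: the point at 50% of the stretch of the path in which the bonds change has an electronic energy at B3LYP-D3(BJ)/def2-SVP in the gas phase of 26.4 kcal/mol above the minimum at the reactant end of the path, with 1.15 Å for H1-O9 (bond order 0.53), 1.48 Å for H1-C1 (0.31). Then stay with the same two bonds to H1: the point at 98% of that stretch has an energy of 14.6 kcal/mol, with 0.98 Å for H1-O9 (bond order 0.77), 1.89 Å for H1-C1 (0.07).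

The path goes on beyond the point at 98% of that stretch: the energy there is still 3.9 kcal/mol above the minimum at the product end of the path. The step as a whole comes out at a 10.7 kcal/mol reaction energy in electronic energy between the minima at the two ends of the path at B3LYP-D3(BJ)/def2-SVP in the gas phase.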